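The bonds to be made and broken are read off the drawn reaction, `C[C:5](=[CH:3][CH-:6][N+:4](c1cccc(Cl)c1)=[CH2:10])[CH3:8]>>C[C:5](/[CH:3]=[CH:6]\[N:4](c1cccc(Cl)c1)[CH3:10])=[CH2:8]`: H8-C8 breaks and H8-C10 forms. As drawn, from left to right, this step is a [1,6] shift of hydrogen from a methyl group, cis to the dipole on the far carbon of the vinyl group, to the methylene end of a vinyl azomethine ylide, giving an N-methyl-1-aminodiene.

The hydrogen H8 starts on C8, a methyl carbon attached to C5, and ends on C10, the carbon attached to N4, which is a methylene in the reactant and a methyl group in the product. Between these two carbons the drawn chain runs through C5, C3, C6 and N4. The reactant carries formal charges, positive on N4 and negative on C6; the product carries none. The drawing also rearranges bonds along that chain. C8-C5 rises to a double bond. C5-C3 drops to a single bond. C3-C6 rises to a double bond. N4-C10 drops to a single bond. The second methyl group on C5 and the chlorine-bearing aryl ring on N4 are drawn alike on both sides.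

All of this describes the two ends of the path. How high is the saddle point that connects them? How far does that height move when the same geometries are taken to other levels of theory? How far does it move when a continuum of solvent is added? And where, in energy, does the step end? One saddle point can be quoted as several barriers, each correct for its own convention, and the convention has to come ahead of the number. Here, unless something else is named, barriers are counted from the reactant at its lowest located minimum and given in electronic energy, in the gas phase, at ωB97M-V/def2-TZVP//B3LYP-D3(BJ)/def2-SVP. The calculation finds a barrier that comes to 5.8 kcal/mol above the reactant at its lowest located minimum, in electronic energy at ωB97M-V/def2-TZVP//B3LYP-D3(BJ)/def2-SVP in the gas phase.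

The next comparison keeps the geometries fixed and changes only the method of the energy evaluation. On the geometries optimised at B3LYP-D3(BJ)/def2-SVP, the saddle point's and those of the minima on both sides, the barrier in electronic energy above the reactant at its lowest located minimum in the gas phase comes to 4.0 kcal/mol at B3LYP-D3(BJ)/def2-SVP, 6.4 kcal/mol at B3LYP-D3(BJ)/def2-TZVP, 6.3 kcal/mol at M06-2X/def2-TZVP, 4.2 kcal/mol at PBE0-D3(BJ)/def2-TZVP and 5.8 kcal/mol at ωB97M-V/def2-TZVP. Shifts against the geometry's own level come next, one at a time. Staying with one functional, in electronic energy in the gas phase, the change from B3LYP-D3(BJ)/def2-SVP to B3LYP-D3(BJ)/def2-TZVP//B3LYP-D3(BJ)/def2-SVP raises the barrier, counted from the reactant at its lowest located minimum, by 2.4 kcal/mol. Changing the functional as well, in electronic energy in the gas phase, the change from B3LYP-D3(BJ)/def2-SVP to M06-2X/def2-TZVP//B3LYP-D3(BJ)/def2-SVP raises the barrier, counted from the reactant at its lowest located minimum, by 2.3 kcal/mol. Next, in electronic energy in the gas phase, the change from B3LYP-D3(BJ)/def2-SVP to PBE0-D3(BJ)/def2-TZVP//B3LYP-D3(BJ)/def2-SVP moves the barrier, counted from the reactant at its lowest located minimum, by 0.2 kcal/mol: the two values count as about the same.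

Solvent comes last, again on the level of the geometries, with two continuum models for each of two solvents. Taking one solvent through both models, at B3LYP-D3(BJ)/def2-SVP, in electronic energy, a conductor-like polarizable continuum model of acetonitrile in place of the gas phase moves the barrier, counted from the reactant at its lowest located minimum, by 0.6 kcal/mol: the two values count as about the same; at B3LYP-D3(BJ)/def2-SVP, in electronic energy, the SMD (solvation model based on density) continuum model of acetonitrile in place of the gas phase moves the barrier, counted from the reactant at its lowest located minimum, by 0.3 kcal/mol: the two values count as about the same. With the second solvent, at B3LYP-D3(BJ)/def2-SVP, in electronic energy, a conductor-like polarizable continuum model of toluene in place of the gas phase moves the barrier, counted from the reactant at its lowest located minimum, by 0.3 kcal/mol: the two values count as about the same; at B3LYP-D3(BJ)/def2-SVP, in electronic energy, the SMD (solvation model based on density) continuum model of toluene in place of the gas phase moves the barrier, counted from the reactant at its lowest located minimum, by 0.0 kcal/mol: the two values count as about the same.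

That leaves the question of where the step leads, from the azomethine ylide to the aminodiene. The step carries a reaction energy that comes to -26.8 kcal/mol between the minima at the two ends of the path, in electronic energy at B3LYP-D3(BJ)/def2-SVP in the gas phase. It also has a reaction energy that comes to -31.3 kcal/mol between the minima at the two ends of the path, in electronic energy at ωB97M-V/def2-TZVP//B3LYP-D3(BJ)/def2-SVP in the gas phase.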